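`O=[C:8]1[CH2:1][C:4](Cl)=[C:2](Cl)[CH2:9][O:3]1`

A: C1-C8 and C9-O3 have to break. C1-C4, C2-C9 and O3-C8 each rise to a double bond, and C4-C2 drops to a single bond.

B: Does any bond form between atoms that start apart?

A: None does. The ring as drawn has six atoms, and every bond of it changes. From `O=[C:8]1[CH2:1][C:4](Cl)=[C:2](Cl)[CH2:9][O:3]1` come carbon dioxide, `O=[C:8]=[O:3]`, and the diene `[CH2:1]=[C:4](Cl)[C:2](=[CH2:9])Cl`. C8 keeps its carbonyl oxygen and takes O3 as the second oxygen of carbon dioxide, while C1 and C9 end as the two methylene ends of the diene.

B: Where do the two reactions differ?

A: On C4. The chloro member has a chlorine there. The 3-chlorophenyl member, `O=[C:8]1[CH2:1][C:4](c2cccc(Cl)c2)=[C:2](Cl)[CH2:9][O:3]1`, carries that aryl ring in its place and gives the diene `[CH2:9]=[C:2](Cl)[C:4](=[CH2:1])c1cccc(Cl)c1`. C2, the other end of the ring double bond, keeps its chlorine in both reactions.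

B: Does C4 itself lose a neighbour?

A: It keeps all its neighbours, but both of its ring bonds change order. The group therefore sits on an atom that breaks no bond, next to C1, an atom that does.

B: Then the open questions. What does the group on C4 do to the barrier? What does it do to the transition state? Where does the step end in each member?

A: Take the barrier. Energies are given in electronic energy at ωB97M-V/def2-TZVP//B3LYP-D3(BJ)/def2-SVP in the gas phase, unless something else is named, and a barrier is counted from the reactant at its lowest located minimum. From the 3-chlorophenyl member to the chloro member the barrier in electronic energy above the reactant at its lowest located minimum at ωB97M-V/def2-TZVP//B3LYP-D3(BJ)/def2-SVP in the gas phase goes up by 2.4 kcal/mol, from 45.5 kcal/mol to 47.9 kcal/mol.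

B: Now the transition states. What do bond orders and charges mean in this calculation?

A: The bond orders are of Wiberg's kind, in the IAO basis and the charges are IAO charges, at B3LYP-D3(BJ)/def2-SVP.

B: C4 is bonded to C1, and C1 is the atom that breaks from C8. The next bond to ask about is C1-C8. C9 is separated from C4 by C2. How does C1-C8 stand beside C9-O3 in each member?

A: At the transition state of the chloro member, C1-C8 is less advanced than C9-O3, and at the transition state of the 3-chlorophenyl member, C1-C8 is less advanced than C9-O3.

B: What about the two breaking bonds as a pair, and the charges on the atoms that carry them?

A: The two members are about the same in the mean share of their change in bond order that the two breaking bonds have made, the charge on C1, the charge on C9, the charge on O3 and the charge on C8, all at the transition state.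

B: How evenly do the bonds change?

A: On that count, the synchronicity at the transition state of the 3-chlorophenyl member, 0.62, is smaller than that at the transition state of the chloro member, 0.68.

B: Where on the path does the saddle point stand?

A: The transition state is central in both members.

B: The step ends with carbon dioxide and the diene apart. What energy goes with that end?

A: The reaction energy in electronic energy between the separate, relaxed molecules of the two sides at ωB97M-V/def2-TZVP//B3LYP-D3(BJ)/def2-SVP in the gas phase for the 3-chlorophenyl member, 1.2 kcal/mol, and that for the chloro member, 1.0 kcal/mol, are about the same.

B: And the barriers at the level that gave the geometries?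

A: The barrier in electronic energy above the reactant at its lowest located minimum at B3LYP-D3(BJ)/def2-SVP in the gas phase for the 3-chlorophenyl member, 39.4 kcal/mol, is lower than that for the chloro member, 42.2 kcal/mol.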